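`C=[CH:2]C.C[C:5](N)(N)[CH:7]=O`

Which bonds have to be made and broken at C2, H2, C5 and C7 in `C=[CH:2]C.C[C:5](N)(N)[CH:7]=O>>C[CH:5](N)N.C=[C:2](C)[CH:7]=O`? A class here gathers steps in which the same bonds change; in this step a carbon-carbon bond forms, a carbon-hydrogen bond forms, a carbon-carbon bond breaks and a carbon-hydrogen bond breaks; its fellow members are steps that start from two molecules, from a public data set, recomputed here. The sorting looks at the changing bonds and at which of them share an atom, at nothing beyond in the molecules; the members hold up to 10 non-hydrogen atoms.

What are the two molecules? `C=[CH:2]C` is propene, a three-carbon chain with a terminal carbon-carbon double bond. C2 is its central carbon: it carries the methylene end by the double bond, a methyl group by a single bond, and H2. `C[C:5](N)(N)[CH:7]=O` is an aldehyde. Its C5 bears a methyl group, two amino groups and the formyl carbon C7, which carries one hydrogen and a double bond to oxygen.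

Which bonds change, and between which atoms? C2-H2 breaks and C5-C7 breaks. C5-H2 forms and C7-C2 forms.

What is new in the products? In `C[CH:5](N)N`, a geminal diamine, C5 bears the former H2 where C7 stood. In `C=[C:2](C)[CH:7]=O`, an unsaturated aldehyde, C2 bears C7 where H2 stood, and the formyl group now stands directly on the doubly bonded carbon.

What shape do the reacting atoms take at the saddle point? C2, H2, C5 and C7 form a ring of four atoms there.

Geometries from B3LYP-D3(BJ)/def2-SVP; on them electronic energies in the gas phase, barriers from the separated molecules.

At B3LYP/def2-SVP this step's barrier is 74.9 kcal/mol, at B3LYP-D3(BJ)/def2-SVP 68.5 kcal/mol: a move by -6.4 kcal/mol. Its class, 86 steps computed alike, has a median of -5.7 kcal/mol for that change, with eight of ten from -6.9 kcal/mol to -4.4 kcal/mol: this step lies inside that span. Add the class's median to a barrier at B3LYP/def2-SVP: in eight of ten or more of these steps the sum lay within 1.3 kcal/mol of the barrier at B3LYP-D3(BJ)/def2-SVP; on a next step of the class allow for as much. For this step the sum of 74.9 kcal/mol and the median is 69.2 kcal/mol; the barrier at B3LYP-D3(BJ)/def2-SVP is 68.5 kcal/mol, 0.7 kcal/mol away, within the allowance; without the median the distance is 6.4 kcal/mol. This step is itself among the 86 steps counted.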